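Start with what sits on the reacting atoms in this reaction: `FC(F)(F)C(F)(F)[CH:7]=[CH2:6].Fc1cc(F)cc([C:10](=[O:5])[O:1][OH:8])c1>>FC(F)(F)C(F)(F)[C@@H:7]1[CH2:6][O:8]1.Fc1cc(F)cc([C:10]([OH:5])=[O:1])c1`. C7 carries one hydrogen and a pentafluoroethyl group, whose carbon bonded to C7 bears two fluorines and a trifluoromethyl group, while C6 is a methylene end with two hydrogens. And on the other molecule? The chain of oxygens starts at C10, which has a double bond to O5 and a single bond to O1; O1 is bonded to O8, and O8 carries H8. C10 is also bonded to a benzene ring with a fluorine on each position meta to it. What are the molecules, then? On the left you have the alkene `[CH2:6]=[CH:7]C(F)(F)C(F)(F)F` and the peracid `[O:5]=[C:10]([O:1][OH:8])c1cc(F)cc(F)c1`; on the right, the epoxide `FC(F)(F)C(F)(F)[C@@H:7]1[CH2:6][O:8]1` and the carboxylic acid `[O:1]=[C:10]([OH:5])c1cc(F)cc(F)c1`. The step drawn here, read from left to right, is an epoxidation of an alkene by a peracid (the Prilezhaev reaction). Which bonds are new on the product side? C6-O8 forms and C7-O8 forms, and C6-C7 drops to a single bond. The ring of the epoxide has three atoms, two carbons and one oxygen. Which bonds are gone? O8-O1 breaks, and O8-H8 breaks. You can follow H8 as it passes from O8 to O5, where H8-O5 is a new bond. What becomes of the acid end? C10-O5 drops to a single bond, and O1-C10 rises to a double bond. C7 is drawn in the epoxide with one defined configuration.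

By reaction energy is meant the difference between the separate, relaxed molecules of the two sides; both levels are run on one set of geometries, from B3LYP-D3(BJ)/def2-SVP; the energies are electronic, in the gas phase. The reaction energy of this step is -47.7 kcal/mol at B3LYP-D3(BJ)/def2-SVP, -44.4 kcal/mol at B3LYP-D3(BJ)/def2-TZVP: a shift of +3.3 kcal/mol. For this class (503 counted steps), the shift has a median of +2.8 kcal/mol, eight of ten from +2.3 kcal/mol to +3.4 kcal/mol; this step, one of those counted, lies inside that span. Given a further step of the class, add 2.8 kcal/mol to its reaction energy at B3LYP-D3(BJ)/def2-SVP to estimate the one at B3LYP-D3(BJ)/def2-TZVP; the margin is 0.6 kcal/mol (how far the span above reaches from its median); that margin is on the change of level alone. Worked on this step, -47.7 kcal/mol plus 2.8 kcal/mol makes -44.9 kcal/mol; at B3LYP-D3(BJ)/def2-TZVP the calculation gives -44.4 kcal/mol; 0.5 kcal/mol apart, inside the margin.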